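Start at the reactant end, with both partners as drawn: `CO[C:2](=O)[CH-:3]S(C)(=O)=O.C=C[CH:9]=[O:6]>>C=C[C@@H:9]([C@H:3](S(C)(=O)=O)[C:2](=O)OC)[O-:6]`. On the left stands a carbanion: C3 bears the negative charge and one hydrogen, and it is bonded to the sulfur of a methylsulfonyl group and to C2, the carbonyl carbon of a methyl ester. The second partner is a small aldehyde: C9 is double-bonded to O6, carries one hydrogen and has a vinyl group on it. On the right, C3 and C9 are joined, O6 bears the negative charge as an alkoxide, and the vinyl group is still there as drawn. Neither C2 nor the sulfur gains a new bond in the drawing, and the two vinyl carbons gain none either. Both C3 and C9 are stereocentres on the right, each with one hydrogen.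

The step drawn here, read from left to right, is a 1,2-addition of a nucleophile to the carbonyl group of an unsaturated carbonyl compound.

Set the two sides against each other and one new bond appears: C3-C9 forms, and C9-O6 drops to a single bond. C3-C9 is the bond to watch from here.

The ground rules for the numbers come now: unless something else is named, barriers are counted from the complex of the two partners and given in electronic energy, in a conductor-like polarizable continuum model of dimethyl sulfoxide, at B3LYP-D3(BJ)/ma-def2-SVP (with p functions on hydrogen); the geometries were optimised in that medium too. Along with that, the bond orders are of Wiberg's kind, in the IAO basis and the charges are IAO charges. The path has a single stage.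

Now look at C3 and C9, the pair that ends up joined. Once 3% of the stretch of the path in which the bonds change lies behind, the electronic energy at B3LYP-D3(BJ)/ma-def2-SVP (with p functions on hydrogen) in a conductor-like polarizable continuum model of dimethyl sulfoxide has come to 0.9 kcal/mol above the complex of the two partners; C3-C9 measures 2.72 Å (bond order 0.08). Where on the path is C3-C9 half changed? C3-C9 is half changed at 67% of the stretch of the path in which the bonds change.

Where does the transition state lie? The transition state is reached at 73% of that stretch. And how far apart do C3 and C9 stand at that place? Once 73% of the stretch of the path in which the bonds change lies behind, the electronic energy at B3LYP-D3(BJ)/ma-def2-SVP (with p functions on hydrogen) in a conductor-like polarizable continuum model of dimethyl sulfoxide has come to 6.1 kcal/mol above the complex of the two partners; C3-C9 measures 1.97 Å (bond order 0.53). How high is the barrier? The calculation gives a 6.1 kcal/mol barrier at B3LYP-D3(BJ)/ma-def2-SVP (with p functions on hydrogen) in a conductor-like polarizable continuum model of dimethyl sulfoxide, in electronic energy, above the complex of the two partners. Beside that figure stands a 7.1 kcal/mol barrier at ωB97M-V/def2-TZVP//B3LYP-D3(BJ)/ma-def2-SVP (with p functions on hydrogen) in a conductor-like polarizable continuum model of dimethyl sulfoxide, in electronic energy, above the complex of the two partners. Is the transition state early or late, going by the forming bond? At the transition state the forming bond stands at 61% of its change in bond order; under 40% counts as early and over 60% as late, so it is late; the per cent of the stretch measures something else, the place on the way.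

Past the top of the climb, C3-C9 is again the bond to read. Once 99% of the stretch of the path in which the bonds change lies behind, the electronic energy at B3LYP-D3(BJ)/ma-def2-SVP (with p functions on hydrogen) in a conductor-like polarizable continuum model of dimethyl sulfoxide has come to 3.7 kcal/mol above the complex of the two partners; C3-C9 measures 1.67 Å (bond order 0.80). For the whole step the calculation arrives at a 3.1 kcal/mol reaction energy at B3LYP-D3(BJ)/ma-def2-SVP (with p functions on hydrogen) in a conductor-like polarizable continuum model of dimethyl sulfoxide, in electronic energy, between the minima at the two ends of the path.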